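In the alkyne `COc1cccc(C[C:5]#[CH:9])c1`, the terminal carbon C9 bears one hydrogen and the internal carbon C5 bears a methylene group, which links it to a benzene ring with a methoxy group meta to that methylene. In nitrous oxide `[N-:1]=[N+:6]=[O:3]`, N1 at one end carries the formal negative charge, the central N6 carries the formal positive charge, and O3 stands at the other end, with a double bond on each side of N6. The product side is `COc1cccc(C[c:5]2[n:1][n:6][o:3][cH:9]2)c1`. The step drawn here, read from left to right, is a 1,3-dipolar cycloaddition of nitrous oxide to an alkyne. Two bonds are new on the product side: O3-C9 forms at the hydrogen-bearing alkyne carbon, and N1-C5 forms at the carbon with the methylene group. The ring they close has five atoms: one oxygen, two nitrogens and two carbons. No connection between atoms is gone: O3-N6 drops to a single bond, and the triple bond C9-C5 of the alkyne becomes a ring bond. In the ring, the methylene substituent stands on C5 beside N1, and the hydrogen stands on C9 beside O3. The product as drawn has no formal charges. One set of geometries, optimised at B3LYP-D3(BJ)/def2-SVP, serves both levels; a reaction energy is the difference between the separate, relaxed molecules of the two sides; electronic energies in the gas phase are used throughout. For this step the calculation gives a reaction energy of -45.4 kcal/mol at B3LYP-D3(BJ)/def2-SVP and of -39.6 kcal/mol at B3LYP-D3(BJ)/def2-TZVP: a shift of +5.8 kcal/mol. In this class, with 56 steps counted, the shift has its median at +5.8 kcal/mol; +5.3 kcal/mol to +6.7 kcal/mol holds eight of ten; this step is among those counted and lies inside that span. For a further step in this class, add 5.8 kcal/mol to the value at B3LYP-D3(BJ)/def2-SVP, and the result estimates its reaction energy at B3LYP-D3(BJ)/def2-TZVP, with a margin of 0.9 kcal/mol, as far as that span reaches from the median; what the margin covers is the shift's spread among the counted steps, not the error of either level. On this step -45.4 kcal/mol plus 5.8 kcal/mol gives -39.6 kcal/mol, which is the value computed at B3LYP-D3(BJ)/def2-TZVP to the tenth.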